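The forecaster thought of the methoxy group before anything else, as the main actor of the step. The step on the page is `C[C:5]#[N+:3][O-:7].CO/[CH:2]=[CH:9]\C>>CO[C@H:2]1[C:5](C)=[N:3][O:7][C@H:9]1C`. As drawn, from left to right, this step is a 1,3-dipolar cycloaddition of a nitrile oxide to an alkene. Partner A is `C[C:5]#[N+:3][O-:7]`, which bears N3, C5 and O7, and partner B is `C/[CH:9]=[CH:2]\OC`, which bears C2 and C9. In the drawing the methoxy group stands on C2 and a methyl group on C9, while partner A carries its own methyl group on C5. Two new bonds close the ring, C5-C2 and O7-C9, and C2-C9 drops to a single bond while C5-N3 drops to a double bond. The ring as drawn has five members: C2, C5, N3, O7 and C9.

The forecaster reasoned that the methoxy group would raise the filled orbital of partner B and would pull the biggest coefficient of that orbital onto C9, the carbon away from the oxygen. It thought the empty orbital of partner A would be biggest at C5, and it expected C5 to pair most naturally with C9. The forecaster judged the link from C5 to C2 to be a mismatch that should make this path less favourable. That mismatch should also leave the two new bonds out of step, with C5-C2 lagging and O7-C9 the shorter and more advanced of the pair. The forecaster reasoned that the electron-rich alkene would help the barrier and that the mismatch would hurt it. It expected a barrier set by those two pulls, with both new bonds still long at the saddle point. It concluded that the transition state would be early because the ring closure should release energy and the geometry should still be a long way from the ring.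

Now to the calculation. The structure it locates has a single imaginary frequency of 456i cm-1. Along the path the bonds change in one stage. What does the climb cost? The level is ωB97M-V/def2-TZVP//B3LYP-D3(BJ)/def2-SVP in the gas phase and the energies are given in electronic energy, unless something else is named; a barrier is counted from the complex of the two partners. Shaping the two molecules for the encounter is the first expense. The electronic distortion energy of partner B at B3LYP-D3(BJ)/def2-SVP in the gas phase, 8.3 kcal/mol, is smaller than that of partner A, 20.6 kcal/mol. The bookkeeping from the separated molecules runs like this: the 20.6 kcal/mol of electronic energy to distort partner A, the 8.3 kcal/mol of electronic energy to distort partner B and the electronic interaction energy of -15.6 kcal/mol between them add up to the barrier of 13.3 kcal/mol in electronic energy above the separated molecules at B3LYP-D3(BJ)/def2-SVP in the gas phase. The climb that counts here comes to a 22.1 kcal/mol barrier in electronic energy above the complex of the two partners at ωB97M-V/def2-TZVP//B3LYP-D3(BJ)/def2-SVP in the gas phase. The blind forecast of 14.0 kcal/mol for the barrier in electronic energy above the complex of the two partners at ωB97M-V/def2-TZVP//B3LYP-D3(BJ)/def2-SVP in the gas phase was 8.1 kcal/mol too low. Across the whole step the calculation has a -41.8 kcal/mol reaction energy in electronic energy between the minima at the two ends of the path at ωB97M-V/def2-TZVP//B3LYP-D3(BJ)/def2-SVP in the gas phase.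

Now the two bonds that close the ring. The optimised structure has C5-C2 measuring 2.16 Å at the transition state. The forecast of 2.35 Å for C5-C2 was 0.19 Å too long. On the oxygen side the structure shows O7-C9 measuring 2.34 Å. The forecast of 2.20 Å for O7-C9 was 0.14 Å too short, which counts as a hit. For scale, the ring itself shows C5-C2 measuring 1.51 Å at the product end of the path and O7-C9 measuring 1.45 Å.

Bond orders are Wiberg bond orders in the IAO basis and charges are IAO charges, at B3LYP-D3(BJ)/def2-SVP. How far have the bonds come? The two new links stand at a bond order of 0.31 for C5-C2 at the transition state and a bond order of 0.22 for O7-C9. The three bonds of the old skeleton show a bond order of 2.11 for C5-N3, a bond order of 1.58 for C2-C9 and a bond order of 1.38 for N3-O7. Measured as progress, C5-C2 has covered 32% of the way to its product bond order, and O7-C9 has covered 25% of the way to its product bond order. The forecast that O7-C9 would be the shorter and more advanced of the pair does not hold: C5-C2 leads. The two forming bonds have made 28% of their change in bond order on average. The blind forecast that the transition state would be early holds: the saddle point is early.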